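`C[C:3](=[O:9])[CH:1]=[C:5]=[O:8].FC(F)(F)[C:7]#[CH:2]>>C[c:3]1[o:9][cH:2][c:7](C(F)(F)F)[c:5](=[O:8])[cH:1]1`

`C[C:3](=[O:9])[CH:1]=[C:5]=[O:8].Clc1cccc([C:7]#[CH:2])c1>>C[c:3]1[o:9][cH:2][c:7](-c2cccc(Cl)c2)[c:5](=[O:8])[cH:1]1`

Each of the two reactions drawn here, read from left to right, is a [4+2] cycloaddition of an alpha-oxoketene with an alkyne to a 4H-pyran-4-one.

The single change between the two structures is the group on C7: a trifluoromethyl group in the trifluoromethyl member, a 3-chlorophenyl group in the 3-chlorophenyl member. In the 3-chlorophenyl group, the chlorine stands meta to the ring carbon joined to C7. One reactant is the same molecule in both members, the alpha-oxoketene. Its methyl group is attached to the carbonyl carbon C3, which bears O9. C3 is joined to the CH carbon C1, and C1 is double-bonded to the ketene carbon C5, which bears O8. The other reactant is a terminal alkyne: C2 is the end carbon and bears hydrogen, while C7 bears the varied group.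

Two bonds form in each reaction: O9-C2, between the carbonyl oxygen and the end carbon of the alkyne, and C5-C7, between the ketene carbon and the substituted alkyne carbon. No bond breaks. O9-C3 drops to a single bond, C3-C1 rises to a double bond, and C1-C5 drops to a single bond. C2-C7, triple in the alkyne, is double in the product. The varied group therefore sits directly on a reacting atom, C7, which gains the bond to C5.

Each product contains a six-membered ring with one ring oxygen. The ring runs through C3, O9, C2, C7, C5 and C1: C3 keeps the methyl group, C5 bears O8 as a ring carbonyl, C2 keeps its hydrogen, and C7 keeps the varied group.

The numbers compared are barriers at B3LYP-D3(BJ)/def2-SVP in the gas phase; each structure is optimised at B3LYP-D3(BJ)/def2-SVP, and the harmonic frequencies are computed on it at the same level; a gap is called only where it is larger than 1.0 kcal/mol; either member's barrier starts from the separated molecules; for the free energies every molecule counts as an ideal gas at 1 atm and 298.15 K; at the saddle point the two molecules move as one: of two molecules' translation and rotation only one molecule's is left, and the free energy counts that loss where the electronic energy does not.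

In electronic energy the barrier is 13.8 kcal/mol for the trifluoromethyl member and 16.7 kcal/mol for the 3-chlorophenyl member; the gap is 2.9 kcal/mol, and the lower barrier is the trifluoromethyl member's.

The trifluoromethyl member's barrier stands at 26.3 kcal/mol and the 3-chlorophenyl member's at 29.9 kcal/mol in free energy; between the two lies a gap of 3.6 kcal/mol, the trifluoromethyl member being the lower.

The change from electronic energy to free energy moves the trifluoromethyl member's barrier by +12.5 kcal/mol and the 3-chlorophenyl member's by +13.2 kcal/mol; the gap, the 3-chlorophenyl member's barrier less the trifluoromethyl member's, goes from +2.9 kcal/mol to +3.6 kcal/mol: a move of 0.7 kcal/mol.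

Taking the counted pairs of the class together, 299 pairs of 216 reactions, a barrier's move has a median size of 12.7 kcal/mol, a gap's move one of 0.5 kcal/mol, and eight of ten gaps move by no more than 0.8 kcal/mol; among the 196 pairs with a called gap in electronic energy the order is the same in free energy for 170, the other way round for none and too close to call for 26; the count holds this pair too.

When a further pair of the class is taken up, carry the gap over from electronic energy to free energy unchanged and allow 0.8 kcal/mol, which covers eight cases of ten; a barrier by itself moves by 12.7 kcal/mol in the median, at least twice as far as a gap (0.5 kcal/mol); none of these numbers says how accurate the harmonic treatment is.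

Worked on this pair: a move of 0.7 kcal/mol, within the 0.8 kcal/mol that eight of ten keep; and the order stands: the lower barrier is the trifluoromethyl member's in electronic energy and in free energy.

How often such an estimate holds was counted on some computed cases of the class; for further cases it may hold less often.

On the same geometries the more reliable ωB97M-V/def2-TZVP gives electronic barriers of 21.4 kcal/mol for the trifluoromethyl member and 24.7 kcal/mol for the 3-chlorophenyl member.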